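The formyl member is `C[C@H:8]1[CH:4]=[C:6](C=O)[CH2:2][C:1]1=[O:3]>>C/[CH:8]=[CH:4]/[C:6](C=O)=[CH2:2].[C-:1]#[O+:3]`, and the 2-fluorophenyl member is `C[C@@H:8]1[CH:4]=[C:6](c2ccccc2F)[CH2:2][C:1]1=[O:3]>>C/[CH:8]=[CH:4]/[C:6](c1ccccc1F)=[CH2:2].[C-:1]#[O+:3]`.

The pair shown is made of two reactions of a single class: from left to right as drawn, a cheletropic loss of carbon monoxide from a cyclic ketone to a diene each time.

A single group separates the two reactions: C6 carries a formyl group in the formyl member and a 2-fluorophenyl group in the 2-fluorophenyl member. On the left-hand side of each stands one molecule, a five-membered ring of C1, C2, C6, C4 and C8, with C1 the ketone carbon double-bonded to O3, a methyl group on C8, and a double bond between C4 and C6. On the right-hand side stand two molecules: an open-chain diene built on C8, C4, C6 and C2, and carbon monoxide, made of C1 and O3. The same bonds change in both members. C8-C1 and C2-C1 break, and the ring is gone. C8-C4 rises to a double bond, and so does C6-C2, while C4-C6 drops to a single bond. C1-O3, double on the left-hand side, is a triple bond on the right-hand side. The varied group is bonded to C6 on both sides, an atom whose bonds change. C6 is next to C2, one of the two carbons bonded to C1 on the left-hand side, and C6 itself has no bond to C1. In the diene, C6 is an inner carbon, with C4 and C2 as its neighbours.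

Which member has the lower, that is the more negative, reaction energy is said only for differences above 1.0 kcal/mol; one definition serves both members: right-hand side less left-hand side, taken between the separate, relaxed molecules of the two sides; structures are not part of the comparison: reactants and products are those of B3LYP-D3(BJ)/def2-SVP, and so are the harmonic frequencies; only the kind of energy changes; level and medium stay B3LYP-D3(BJ)/def2-SVP and the gas phase; each free energy is that of ideal gases at 1 atm and 298.15 K; one molecule ends as two in both reactions: translation and rotation are gained at the cost of vibration, a gain of entropy that the free energy counts and the electronic energy does not.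

The reaction energies in electronic energy are 28.5 kcal/mol (the formyl member) and 30.8 kcal/mol (the 2-fluorophenyl member): a difference of 2.3 kcal/mol, and the formyl member lies lower.

For the reaction energy in free energy the calculation returns 13.7 kcal/mol for the formyl member and 15.5 kcal/mol for the 2-fluorophenyl member: a difference of 1.8 kcal/mol, and the formyl member lies lower.

On paper, the 2-fluorophenyl member's reaction forwards and the formyl member's backwards add up to an exchange, whose energy is the 2-fluorophenyl member's reaction energy less the formyl member's.

Between electronic energy and free energy the shifts in reaction energy are -14.8 kcal/mol for the formyl member, -15.3 kcal/mol for the 2-fluorophenyl member: the difference goes from +2.3 kcal/mol to +1.8 kcal/mol, a change of 0.5 kcal/mol.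

In this class, where 320 pairs of 264 reactions are counted, a pair's difference changes by a median of 0.3 kcal/mol, against 14.8 kcal/mol for a reaction energy alone, both as sizes; in eight pairs out of ten the change is 0.7 kcal/mol or less; a lower member can be named in electronic energy in 192 pairs: in free energy the same member is lower in 163, the other in none, and the call is too close in 29; this pair is part of that count.

If a further pair from the class is to be judged, the difference in electronic energy serves as the estimate in free energy, to within 0.7 kcal/mol eight times out of ten; the lower member stays the lower in 163 of 192 pairs that can be ranked; the 0.3 kcal/mol of a difference compares with 14.8 kcal/mol for a reaction energy on its own: at least double; the accuracy of the harmonic treatment is not what these counts test.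

Carried over unchanged, this pair's difference would be off by 0.5 kcal/mol, within the 0.7 kcal/mol allowed; and the formyl member keeps the lower reaction energy from electronic energy to free energy.

How often such an estimate holds was counted on some computed cases of the class; for further cases it may hold less often.

B3LYP-D3(BJ)/def2-SVP puts the electronic reaction energies too high: on the same geometries ωB97M-V/def2-TZVP gives +24.5 kcal/mol for the formyl member and +24.9 kcal/mol for the 2-fluorophenyl member. By those values the two reaction energies are too close to rank. In free energy, by the same corrections as above, they become +9.7 kcal/mol for the formyl member and +9.6 kcal/mol for the 2-fluorophenyl member, so there the two reaction energies are too close to rank.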